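The reactant `CC(C)(C)O[C:7]([CH2:1][O:4][CH:5]=[CH2:8])=[CH2:9]` holds two alkenes joined through an ether oxygen. O4 carries a vinyl group, C5 and C8, on one side and the methylene carbon C1 on the other. C1 is bonded to C7, and C7 bears both a terminal methylene, C9, and a tert-butoxy group. The tert-butoxy oxygen therefore sits on the middle carbon of the three-carbon unit C1, C7, C9, next to the bond that has to go. In the product `CC(C)(C)O[C:7](=[CH2:1])[CH2:9][CH2:8][CH:5]=[O:4]` the chain has been rejoined at its other end. C8-C9 forms and O4-C1 breaks. C5-O4 rises to a double bond and gives an aldehyde. C1-C7 rises to a double bond. C8-C5 drops to a single bond, and C7-C9 drops to a single bond. The tert-butoxy group stays on C7 throughout, so the product is again an enol ether. At the transition state the reacting atoms form a ring of six atoms in the boat shape.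

What would one expect from these structures alone? The forecaster reasoned that the boat arrangement should cost more than a chair, so that the barrier should stand above the value it assumed for an unsubstituted chair case. It reasoned further that the tert-butoxy group would feed electron density into the three-carbon unit and would steady positive charge growing at C7 as the ether bond loosens, which should take some of that extra cost away again; the premise is mistaken, since in an allyl unit such charge grows at the end carbons, C1 and C9, and not at the middle carbon. The forecaster inferred that the same supposed effect would let the breaking of O4-C1 run ahead of the making of C8-C9. The forecaster expected a central transition state. It thought that the alkoxy group would be too weak to separate the fragments into an ion pair, so that the path should run in one stage with no intermediate.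

Following the path requires two conventions. In what follows, by bond order is meant the Wiberg bond order in the IAO basis. For the heights, energies are given in electronic energy at B3LYP-D3(BJ)/def2-SVP in the gas phase, unless something else is named, and a barrier is counted from the minimum at the reactant end of the path.

The place to look beyond the top of the profile is the pair of contacts at the two ends of the six-atom ring, the ether bond on one side and the gap between the two methylene carbons on the other: 50% into the stretch of the path in which the bonds change, the electronic energy at B3LYP-D3(BJ)/def2-SVP in the gas phase stands at 29.4 kcal/mol above the minimum at the reactant end of the path; C8-C9 is 2.32 Å long (bond order 0.42), O4-C1 is 2.05 Å long (0.30). The next thing to inspect is the same pair of contacts close to the product end, where the aldehyde and the new enol ether are to be recognised: 96% into that stretch the energy stands at -0.3 kcal/mol; C8-C9 is 1.71 Å long (bond order 0.90), O4-C1 is 2.42 Å long (0.04).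

On the number of stages, the blind forecast that the path would run in one stage holds: the path runs in one stage. As to the sequence of the two bonds, the forecast that O4-C1 would change before C8-C9 along the path holds: along the path C8-C9 lags behind O4-C1. The forecast that the transition state would be central holds: judged by how far the bond changes have come, the transition state is central.

There remains the height of the climb. The calculation finds a 30.7 kcal/mol barrier in electronic energy above the minimum at the reactant end of the path at B3LYP-D3(BJ)/def2-SVP in the gas phase. Single-point energies on the same geometries yield a 36.3 kcal/mol barrier in electronic energy above the minimum at the reactant end of the path at ωB97M-V/def2-TZVP//B3LYP-D3(BJ)/def2-SVP in the gas phase. Set against the path's own value, the blind forecast of 33.0 kcal/mol for the barrier in electronic energy above the minimum at the reactant end of the path at B3LYP-D3(BJ)/def2-SVP in the gas phase came out 2.3 kcal/mol too high.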